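Notes on this step, as drawn: `c1(c[c:2]c(OC[CH:7]=[CH2:4])c(C(C)C)c1)N(c1c(cc(cc1C)C[C@@H]1SC(NC1=O)=O)C)CC1CC1>>c1(cc(c(c(C)c1)N(c1cc(C(C)C)c2[c:2](c1)[C@@H:7](CO2)[CH2:4])CC1CC1)C)C[C@@H]1SC(=O)NC1=O`.

Groups first. C2 is the ring carbon with the open valence in the reactant, and it carries no hydrogen. One neighbour of C2 is a ring carbon bearing a hydrogen. The other neighbour bears the ether oxygen, and that oxygen carries a methylene group joined to C7. C7 is the inner carbon of the allyl double bond, and C4 is its terminal methylene. One ring position further on from the oxygen-bearing carbon sits the isopropyl group. Opposite the oxygen-bearing carbon, the ring bears the amine nitrogen, which carries a cyclopropylmethyl group and a second aryl ring. All of that looks the same on both sides of the arrow.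

Now the bonds. C7-C2 forms, and nothing breaks as drawn. C4-C7 becomes single, and in the product C4 is the methylene with the open valence, hanging off C7.

The drawing shows a five-membered ring closure by an aryl radical onto an allyl group.

How far apart are C7 and C2 in the transition state? The computed structure shows C7-C2 of length 2.34 Å at the transition state. The finished bond comes out as C7-C2 at 1.52 Å at the path's product end.

And what about the alkene bond? Three pictures side by side: C4-C7 at 1.32 Å at the path's start, C4-C7 at 1.34 Å at the saddle point and C4-C7 at 1.48 Å at the product end.

Next, the energies. For these, gas-phase electronic energy is meant, counted from the minimum at the start of the path. The origin of both energies and geometries is a neural network potential named OrbMol v2.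

How large is the barrier? The closure has a barrier that comes to 2.7 kcal/mol. The path was followed from one starting conformer.

Where does the step end? The calculation gives a reaction energy that comes to -34.8 kcal/mol from the first minimum to the last. The potential stands in for ωB97M-V/def2-TZVPD.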